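The first partner, `O=C1CC[N+:1](=[CH2:3])[N-:5]1`, is a five-membered ring of two adjacent nitrogen atoms, a carbonyl group and two methylene groups. N5 carries the formal negative charge and is bonded to the ring carbonyl carbon. N1 carries the formal positive charge, is bonded to N5 and to a ring methylene group, and is joined by a double bond to the exocyclic methylene carbon C3. The second partner, `COC(=O)C[N:7]=[CH2:4]`, is an open-chain imine. Its methylene carbon C4 is doubly bonded to N7, and N7 carries a methylene group that links it to the methyl ester group. Each partner therefore holds a terminal methylene carbon doubly bonded to nitrogen.

Written out with its labels, the step is `O=C1CC[N+:1](=[CH2:3])[N-:5]1.COC(=O)C[N:7]=[CH2:4]>>COC(=O)C[N:7]1[CH2:3][N:1]2CCC(=O)[N:5]2[CH2:4]1`. As drawn, from left to right, this step is a 1,3-dipolar cycloaddition of an azomethine imine to an imine.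

Two bonds form, C3-N7 and N5-C4. Each methylene carbon thereby ends up on a nitrogen atom of the other partner. C3-N1 drops to a single bond, and N7-C4 drops to a single bond. The drawn product has two five-membered rings that share a nitrogen-nitrogen bond, and the ester side chain stays on a nitrogen atom of the new ring. The formal charges of the first partner are gone from the drawn product.

Energies and bond orders now come in along the path. Unless something else is named, barriers are counted from the complex of the two partners and given in electronic energy, in the gas phase, at B3LYP-D3(BJ)/def2-SVP. By bond order is meant the Wiberg bond order in the IAO basis. The pairs of atoms to watch are C3 with N7 and N5 with C4: the point at 26% of the stretch of the path in which the bonds change has an electronic energy at B3LYP-D3(BJ)/def2-SVP in the gas phase of 10.6 kcal/mol above the complex of the two partners, with 2.38 Å for C3-N7 (bond order 0.14), 2.42 Å for N5-C4 (0.13).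

Where does the transition state lie? The transition state is reached at 53% of the stretch of the path in which the bonds change. How much of the change in bond order have the two forming bonds made at that point? The two forming bonds have made 42% of their change in bond order at the transition state, on average: by that measure (under 40% early, over 60% late) it is central; where it lies on the way, in per cent of the stretch, is another measure. The shape of this transition state is exo. How high is the barrier? The calculation gives a 16.9 kcal/mol barrier at B3LYP-D3(BJ)/def2-SVP in the gas phase, in electronic energy, above the complex of the two partners, and an 18.3 kcal/mol barrier at ωB97M-V/def2-TZVP//B3LYP-D3(BJ)/def2-SVP in the gas phase, in electronic energy, above the complex of the two partners. Along the path the bonds change in one stage.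

The two new bonds, C3-N7 and N5-C4, are the ones to look at once more: the point at 99% of the stretch of the path in which the bonds change has an electronic energy at B3LYP-D3(BJ)/def2-SVP in the gas phase of 9.4 kcal/mol below the complex of the two partners, with 1.50 Å for C3-N7 (bond order 0.96), 1.53 Å for N5-C4 (0.91). From the point at 99% of that stretch the energy has 11.9 kcal/mol yet to fall to the minimum at the product end of the path. The step as a whole comes out with a -21.3 kcal/mol reaction energy at B3LYP-D3(BJ)/def2-SVP in the gas phase, in electronic energy, between the minima at the two ends of the path.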